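`C/[CH:4]=[C:9](/C)[N:5]=[C:3](N)N`

The bond to be made in this step is C3-C4, and the bonds that change in order are C9-C4, C9-N5 and C3-N5, all within one molecule: `C/[CH:4]=[C:9](/C)[N:5]=[C:3](N)N>>C[CH:4]1[C:3](N)(N)[N:5]=[C:9]1C`. In this step a carbon-carbon bond forms, a carbon-nitrogen single bond becomes a double bond, a carbon-carbon double bond becomes a single bond and a carbon-nitrogen double bond becomes a single bond; the steps of its class, steps that start from one molecule, taken from a public data set and computed anew, all share this pattern of bonds between the same elements. Membership goes by the changing bonds and by which of them share an atom, not by what else the molecule bears; the largest member has 10 non-hydrogen atoms.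

The reactant is an open chain, a guanidine whose imine nitrogen N5 carries a butenyl group through the alkene carbon C9. The stretch that reacts runs C4, C9, N5, C3: C4 is double-bonded to C9, C9 is singly bonded to N5, and N5 is double-bonded to C3. At one end of this stretch C4 bears a methyl group and a hydrogen; at the other end C3 bears two amino groups. C9 bears the second methyl group, and N5 bears nothing beyond its two neighbours in the chain. The two ends, C3 and C4, are unbonded in the reactant. C3-C4 forms and closes the chain on itself. C9-C4 drops to a single bond, C9-N5 rises to a double bond, and C3-N5 drops to a single bond. The product is a ring of four atoms, three carbons and one nitrogen, with C3 now a saturated carbon bearing both amino groups between N5 and C4, and C4 a saturated carbon bearing its methyl group and hydrogen.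

Gas phase, electronic energies, barriers from the minimum at the reactant end of the path; the geometries come from B3LYP-D3(BJ)/def2-SVP. This step's barrier reads 50.7 kcal/mol at B3LYP/def2-SVP and 50.5 kcal/mol at B3LYP-D3(BJ)/def2-SVP, a move by -0.2 kcal/mol. In its class, 289 steps computed alike, the same change comes to -0.3 kcal/mol in the median and to between -0.8 kcal/mol and +0.1 kcal/mol in eight of ten: this step lies inside that span. In the median the class hardly moves, by -0.3 kcal/mol: what matters is the allowance; the barrier at B3LYP-D3(BJ)/def2-SVP of a next step computed alike is estimated by its barrier at B3LYP/def2-SVP with the class's median added, give or take 0.5 kcal/mol: it held in eight of ten or more of these steps. With nothing added this step's barriers at B3LYP/def2-SVP and at B3LYP-D3(BJ)/def2-SVP lie 0.2 kcal/mol apart; adding the median gives 50.4 kcal/mol and leaves 0.1 kcal/mol: within the allowance. This step is itself among the 289 steps counted.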